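Notes on this one. The forecaster saw the structures, the bonds that change, the level, the medium and what was asked, and no number from the calculation. The step on the page is `C/[N+:5]([CH2-:1])=[CH:2]\c1ccc(F)cc1.CS[C:4]#[CH:6]>>CS[C:4]1=[CH:6][C@H:2](c2ccc(F)cc2)[N:5](C)[CH2:1]1`. The step drawn here, read from left to right, is a 1,3-dipolar cycloaddition of an azomethine ylide to an alkyne. Partner A is `[CH2-:1]/[N+:5](C)=[CH:2]/c1ccc(F)cc1`, which bears C1, C2 and N5, and partner B is `[CH:6]#[C:4]SC`, which bears C4 and C6.

Reading the drawing: C1 is the methylene end of the ylide and C2 carries the fluorophenyl ring, with N5 between them bearing its methyl group. C4 carries the methylthio group and C6 is the terminal alkyne carbon. Two bonds form, C2-C6 and C1-C4, and they close a ring of five atoms in the product.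

The forecaster pictured the ylide as a strongly nucleophilic dipole. It reasoned that the sulfur on the alkyne would make that partner a poor acceptor, and that the electronic match would be mediocre. Two molecules combining should also pay an entropic cost in free energy. The forecaster concluded that the barrier would be higher than for an activated alkyne. The forecaster thought that sulfur would polarize the triple bond and make C4 the more electrophilic site, on the mistaken ground that it could stabilise negative character building up at C6 as C1-C4 forms, whereas sulfur chiefly stabilises negative charge on the carbon that bears it, here C4. It expected C1-C4 to be noticeably the shorter forming bond at the transition state, with C2-C6 the longer one. The forecaster concluded from those lengths that the transition state would be central.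

Now the calculation. The path runs in one stage. How high is the step? What follows is free energy (harmonic, 1 M) at ωB97M-V/def2-TZVP on geometries from B3LYP-D3(BJ)/def2-SVP in the gas phase wherever nothing else is named, with each barrier counted from the separated molecules. Keeping the structures of the saddle point and of the minima on both sides as B3LYP-D3(BJ)/def2-SVP gave them, the barrier in free energy (harmonic, 1 M) above the separated molecules in the gas phase is 5.2 kcal/mol at B3LYP-D3(BJ)/def2-SVP, 4.0 kcal/mol at PBE0-D3(BJ)/def2-SVP, 6.8 kcal/mol at ωB97X-D/def2-SVP, 8.7 kcal/mol at ωB97X-D/def2-TZVP and 6.6 kcal/mol at ωB97M-V/def2-TZVP. The blind forecast of 24.0 kcal/mol for the barrier in free energy (harmonic, 1 M) above the separated molecules at ωB97M-V/def2-TZVP//B3LYP-D3(BJ)/def2-SVP in the gas phase lies 17.4 kcal/mol over the calculated value.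

What goes into that climb? On the cost side, the electronic distortion energy of partner A at B3LYP-D3(BJ)/def2-SVP in the gas phase, 3.9 kcal/mol, and that of partner B, 4.3 kcal/mol, are about the same. Against that distortion the calculation sets an electronic interaction energy of -14.5 kcal/mol between the two distorted partners at the transition state at B3LYP-D3(BJ)/def2-SVP in the gas phase. The whole step carries a reaction energy of -75.9 kcal/mol in free energy (harmonic, 1 M) between the separate, relaxed molecules of the two sides at ωB97M-V/def2-TZVP//B3LYP-D3(BJ)/def2-SVP in the gas phase.

Where do the forming bonds stand at the saddle point? The optimised structure has C2-C6 measuring 2.46 Å at the transition state. The forecast of 2.48 Å for C2-C6 is 0.02 Å longer than the calculated value and counts as a hit. The same structure has C1-C4 measuring 2.56 Å. The forecast of 2.22 Å for C1-C4 is 0.34 Å shorter than the calculated value. For scale, the ring in the product has C2-C6 measuring 1.52 Å at the product end of the path and C1-C4 measuring 1.52 Å.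

And how far has each bond come? Charges are IAO charges and bond orders are Wiberg bond orders in the IAO basis, at B3LYP-D3(BJ)/def2-SVP. The saddle point carries a bond order of 0.19 for C2-C6 at the transition state and a bond order of 0.17 for C1-C4. In terms of progress, C2-C6 has made 17% of its change in bond order, and C1-C4 has made 15% of its change in bond order. Inside the two partners, the same structure has a bond order of 1.29 for C2-N5, a bond order of 2.57 for C6-C4 and a bond order of 1.37 for C1-N5. The two forming bonds have made 16% of their change in bond order on average, with a synchronicity of 0.93 at the transition state. The blind forecast that the transition state would be central does not hold: the transition state is early.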